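B: What does this step cost, and what do its two changing bonds look like at the saddle point?

A: Take the drawing, with the reacting atoms labelled: `c1nccnc1-c1nn(c(=O)o1)C[N:3]1CCC(CC1)C.C=C[CH2:7][Br:4]>>C=C[CH2:7][N@+:3]1(Cn2nc(-c3cnccn3)oc2=O)CC[C@H](C)CC1.[Br-:4]`

B: Which bonds change?

A: Two of them: N3-C7 forms and C7-Br4 breaks. As drawn, the step is a substitution of halide by a tertiary amine.

B: What sits on the reacting atoms?

A: N3 is bonded to three carbons: two in its ring and one methylene. The amine ring is six-membered and carries a methyl group. That methylene joins it to a second ring, five-membered, which holds two nitrogens, an oxygen and a carbonyl group and bears a pyrazine ring.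

B: And C7?

A: C7 is a methylene carbon between Br4 and a vinyl group. In the product N3 is bonded to four carbons, and Br4 is bromide.

B: How long are the two bonds at the saddle point?

A: The optimised structure has 1.95 Å for N3-C7 and 2.61 Å for C7-Br4 at the saddle.

B: What are those bonds like in the reactant and the product?

A: For comparison, the calculation shows C7-Br4 measuring 1.96 Å at the reactant end of the path and an N3-C7 distance of 1.52 Å at the product end.

B: Those are distances. How much bond is there at the saddle point?

A: GFN2-xTB yielded the Wiberg bond orders and the charges. Computed, the structure carries a bond order of 0.38 for N3-C7 at the transition state and a bond order of 0.41 for C7-Br4.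

B: Is the attack in line, with N3 and Br4 on opposite sides of C7?

A: The calculation yields an angle N3-C7-Br4 of 163° in the transition structure.

B: Which partner gives electrons to which?

A: The substrate has given up charge at the saddle point, and the allyl bromide has taken up charge at the saddle point.

B: Now the cost. How high is it?

A: Both geometries and energies come from a neural network potential named OrbMol v2. Gas-phase electronic energy is meant, measured from the separated molecules, save where noted. The step comes out with a 24.7 kcal/mol barrier. The path started from one initial conformer. The potential imitates ωB97M-V/def2-TZVPD.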